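`F[C:7]F.CCC(=O)[C:2](C)=[CH2:5]>>CCC(=O)[C@:2]1(C)[C:7](F)(F)[CH2:5]1`

`F[C:7]F.COC(OC)[C:2](C)=[CH2:5]>>COC(OC)[C@@:2]1(C)[C:7](F)(F)[CH2:5]1`

The two reactions shown share their class: either one, taken from left to right as drawn, is an addition of a singlet carbene to an alkene (cyclopropanation).

The single change between the two structures is the group on C2: the propanoyl member has a propanoyl group there, the dimethoxymethyl member a dimethoxymethyl group. The propanoyl group is bonded to C2 through its carbonyl carbon, which also bears an ethyl group and a doubly bonded oxygen; the dimethoxymethyl group is bonded to C2 through a carbon that bears two methoxy groups and a hydrogen. The left-hand side of each reaction holds two separate molecules. One is the carbene, in which C7 carries two fluorine atoms. The other is the alkene with the double bond C5-C2, where C5 is a methylene end and C2 bears a methyl group and the changed group. The right-hand side of each reaction holds one molecule with a three-membered carbon ring. Its ring atoms are C2, C5 and C7. C7-C5 and C7-C2 are new bonds, and C5-C2 drops to a single bond. The changed group sits directly on C2, an atom whose bonds change: on the double bond on the left-hand side, on the ring on the right-hand side.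

Which member has the lower, that is the more negative, reaction energy is said only for differences above 1.0 kcal/mol; the structures of reactants and products were optimised once, at B3LYP-D3(BJ)/def2-SVP, and both levels use them; only the level changes; the reaction energies stay electronic and in the gas phase; both reaction energies are defined alike: the difference between the separate, relaxed molecules of the two sides, with the left-hand side subtracted. For the reaction energy at B3LYP-D3(BJ)/def2-SVP the calculation returns -54.2 kcal/mol for the propanoyl member and -56.8 kcal/mol for the dimethoxymethyl member; the two differ by 2.6 kcal/mol, with the dimethoxymethyl member the lower. At B3LYP-D3(BJ)/def2-TZVP the propanoyl member shows a reaction energy of -45.1 kcal/mol, the dimethoxymethyl member one of -47.2 kcal/mol: a difference of 2.1 kcal/mol, and the dimethoxymethyl member lies lower. The difference, the dimethoxymethyl member's reaction energy less the propanoyl member's, is what a formal exchange would cost or give: the dimethoxymethyl member's reaction forwards together with the propanoyl member's backwards. The step from B3LYP-D3(BJ)/def2-SVP to B3LYP-D3(BJ)/def2-TZVP changes the reaction energy of the propanoyl member by +9.1 kcal/mol and that of the dimethoxymethyl member by +9.6 kcal/mol; the difference between the two changes by 0.5 kcal/mol, from -2.6 kcal/mol to -2.1 kcal/mol. The count for this class covers 106 pairs built from 78 reactions: 0.3 kcal/mol is the median size of a difference's change, 9.4 kcal/mol that of a reaction energy's shift; in eight pairs out of ten the change is 0.8 kcal/mol or less; a lower member can be named at B3LYP-D3(BJ)/def2-SVP in 65 pairs: at B3LYP-D3(BJ)/def2-TZVP the same member is lower in 61, the other in none, and the call is too close in 4; this pair was itself counted. If the pair is a new one of this class, carry the difference at B3LYP-D3(BJ)/def2-SVP over unchanged; eight times out of ten the difference at B3LYP-D3(BJ)/def2-TZVP lies within 0.8 kcal/mol of that; the ranking is kept in 61 of 65 ranked pairs; single reaction energies are shifted at least twice as much, 9.4 kcal/mol against 0.3 kcal/mol in the median; the accuracy of either level is not what these counts test. In this pair the difference changes by 0.5 kcal/mol, within the rule's 0.8 kcal/mol; the dimethoxymethyl member stays the lower member, at B3LYP-D3(BJ)/def2-SVP and at B3LYP-D3(BJ)/def2-TZVP.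

How often such an estimate holds was counted on some computed cases of the class; for further cases it may hold less often.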